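Which end of this azide bonds to which end of this alkyne, and how high is the barrier each way?

Let us begin with what the drawings tell you. The azide is `COC(=O)[N:3]=[N+:8]=[N-:6]`. Its three nitrogens form a chain, running from N3 through N8 to N6. N3 carries the ester group, and N6 at the other end carries no group at all. The alkyne is `COC(=O)OC[C:9]#[CH:1]`. Its triple bond joins C9 and C1. C9 carries a methylene group, and that methylene bears the carbonate group, while C1 carries a hydrogen. So each partner has one substituted end and one bare end.

Two pairings are open to them, and each closes three nitrogens and two carbons into a ring of five atoms. One pairing is `COC(=O)[N:3]=[N+:8]=[N-:6].COC(=O)OC[C:9]#[CH:1]>>COC(=O)OC[c:9]1[n:3](C(=O)OC)[n:8][n:6][cH:1]1`. Here N3-C9 forms and N6-C1 forms, and the path goes by the name substituted carbon at substituted nitrogen. In its product, the ester group and the methylene group sit on neighbouring ring atoms. The other pairing is `COC(=O)[N:3]=[N+:8]=[N-:6].COC(=O)OC[C:9]#[CH:1]>>COC(=O)OC[c:9]1[n:6][n:8][n:3](C(=O)OC)[cH:1]1`. Here N3-C1 forms and N6-C9 forms, and the name is substituted carbon at terminal nitrogen. In this product, N3 and C9 are both bonded to C1, which puts one ring atom between the two groups.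

The forecaster reasoned that the ester group on N3 would pull electron density out of the azide and make it the acceptor. It reasoned that the filled orbital of the alkyne should be largest at C1. The forecaster thought that the empty orbital of the azide would be concentrated on N6. The forecaster argued that C1 should meet N6 and that C9 should close onto N3. The forecaster judged that the two groups on neighbouring atoms would be too small a matter to reverse this. The forecaster expected that the substituted carbon at substituted nitrogen path would have the lower barrier.

Now the barriers. Energies are given in electronic energy at ωB97M-V/def2-TZVP//B3LYP-D3(BJ)/def2-SVP in the gas phase and a barrier is counted from the separated molecules, unless something else is named. The blind forecast that the substituted carbon at substituted nitrogen path would have the lower barrier does not hold: the barrier in electronic energy above the separated molecules at ωB97M-V/def2-TZVP//B3LYP-D3(BJ)/def2-SVP in the gas phase on the substituted carbon at terminal nitrogen path, 19.1 kcal/mol, and that on the substituted carbon at substituted nitrogen path, 19.7 kcal/mol, are about the same.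

Next come the saddle points themselves, path by path. By bond order is meant the Wiberg bond order in the IAO basis, at B3LYP-D3(BJ)/def2-SVP. Take the substituted carbon at substituted nitrogen path, where the two bonds to watch are N3-C9 and N6-C1. On their lengths, N6-C1 at the transition state of the substituted carbon at substituted nitrogen path, 2.12 Å, is shorter than N3-C9, 2.20 Å. In bond order, N3-C9 stands at 22% of its change in bond order at the transition state of the substituted carbon at substituted nitrogen path, and N6-C1 stands at 25% of its change in bond order. As for their progress, N6-C1 and N3-C9 are about equally far along at the transition state of the substituted carbon at substituted nitrogen path.

Now the substituted carbon at terminal nitrogen path, with N3-C1 and N6-C9 as its pair. N3-C1 at the transition state of the substituted carbon at terminal nitrogen path, 2.18 Å, and N6-C9, 2.19 Å, are about the same. N3-C1 stands at 23% of its change in bond order at the transition state of the substituted carbon at terminal nitrogen path, and N6-C9 stands at 23% of its change in bond order. Put as a single statement, at the transition state of the substituted carbon at terminal nitrogen path, N3-C1 and N6-C9 are about equally far along.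

And where do the two saddle points stand along their paths? The transition state is early in both paths.

With the geometries in hand, we can return to the energies. The barrier in electronic energy above the separated molecules at ωB97M-V/def2-TZVP//B3LYP-D3(BJ)/def2-SVP in the gas phase of the substituted carbon at substituted nitrogen path and that of the substituted carbon at terminal nitrogen path lie 0.6 kcal/mol apart, which counts as about the same. The substituted carbon at terminal nitrogen path and the substituted carbon at substituted nitrogen path lie too close to name a winner.

Now the two products. The reaction energy in electronic energy between the separate, relaxed molecules of the two sides at ωB97M-V/def2-TZVP//B3LYP-D3(BJ)/def2-SVP in the gas phase on the substituted carbon at substituted nitrogen path, -68.2 kcal/mol, is higher than that on the substituted carbon at terminal nitrogen path, -70.6 kcal/mol.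

One further pair of barriers remains. The barrier in electronic energy above the separated molecules at B3LYP-D3(BJ)/def2-SVP in the gas phase on the substituted carbon at terminal nitrogen path, 12.4 kcal/mol, and that on the substituted carbon at substituted nitrogen path, 12.1 kcal/mol, are about the same.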